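`CN(C)[CH2:5][CH:7]=O>>CN(C)[CH:5]=[C:7]=O.[H][H]` is the first reaction, `COc1n[nH:8][cH:10][cH:11]1>>COC1=[C+:11][CH2:10][NH:8][N-]1` is the second reaction. Do the two barriers keep their order and their distance from each other on the way from electronic energy to free energy?

I park the question. I read the structures. I start with the first reaction. The reactant is `CN(C)[CH2:5][CH:7]=O`. It is an open chain. At one end sits a dimethylamino group, a nitrogen with two methyl groups. That nitrogen is bonded to C5, a methylene carbon. C5 is bonded to C7, the carbon of an aldehyde group. C7 bears a double-bonded oxygen and the hydrogen H7. H5 is one of the two hydrogens on C5. I note that H5 and H7 sit on neighbouring carbons.

What has to happen here? C5-H5 breaks. C7-H7 breaks. H5-H7 forms, and that new bond is all there is to the small product, `[H][H]`, a molecule of dihydrogen. C5-C7 rises to a double bond. What remains of the chain is `CN(C)[CH:5]=[C:7]=O`. C7 now holds two double bonds, one to C5 and one to oxygen. That is a ketene. The dimethylamino group is still on C5, untouched. C5 keeps one hydrogen. I go through the reacting atoms: H5, C5, C7, H7. At the transition state they form a ring of four atoms. I am done with this one.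

I turn to the second reaction. The reactant is `COc1n[nH:8][cH:10][cH:11]1`. It is a pyrazole, a ring of five atoms with two nitrogens side by side and three carbons. One carbon, next to the nitrogen that has no hydrogen, bears a methoxy group. N8 is the nitrogen that carries a hydrogen. C10 is bonded to N8 and carries one hydrogen of its own. C11 lies between C10 and the methoxy-bearing carbon, and it carries H11.

What changes? C11-H11 breaks. C10-H11 forms. The hydrogen moves to the neighbouring carbon, and nothing leaves the molecule. C10-C11 drops to a single bond. The product is `COC1=[C+:11][CH2:10][NH:8][N-]1`. C10 is now a methylene carbon with two hydrogens. C11 has no hydrogen, is drawn with a positive formal charge, and holds a double bond to the methoxy-bearing carbon. The ring nitrogen without a label is drawn with a negative formal charge. N8 keeps its hydrogen. The ring of five atoms is still closed. Three of the four named atoms form a ring at the transition state, and one changing bond lies outside it.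

Where are the two alike, read off the drawings? Each starts from one neutral molecule. Each gives up a bond from carbon to hydrogen. Each molecule holds nitrogen and oxygen, and a methyl group on a heteroatom. Where do they part? One reactant is a chain, the other a ring. One reaction makes a bond between two hydrogens, the other a bond from hydrogen to carbon. One ends in products drawn free of formal charges, the other in a product drawn with two of them. Much differs between them, and I keep that in mind.

What does a count of molecules and hydrogens say? The first reaction's one reactant molecule ends as two molecules, the second reaction's stays one; in both a hydrogen is among the atoms whose bonds form or break.

Now I need energies, and a convention for them. All barriers here stand at ωB97M-V/def2-TZVP on geometries from B3LYP-D3(BJ)/def2-SVP in the gas phase; each barrier is counted from the minimum at the reactant end of the path. Temperature 298.15 K; zero-point and thermal terms from the frequencies at B3LYP-D3(BJ)/def2-SVP. From electronic energy to free energy, the first reaction's barrier in kcal/mol reads 82.7, 77.1 (zero-point energy added), 77.2 (enthalpy), 77.3 (free energy, harmonic, 1 atm), 77.1 (free energy, low modes after Grimme, 1 M). The second reaction's barrier in kcal/mol: electronic energy 80.5; with zero-point energy 77.2; enthalpy 77.2; free energy (harmonic, 1 atm) 77.2; free energy (low modes after Grimme, 1 M) 77.1.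

I go through the steps one by one. What does the zero-point term do to each barrier? In the calculation, zero-point energy shifts the first reaction's barrier by -5.6 kcal/mol and the second reaction's by -3.3 kcal/mol; 2.3 kcal/mol lies between the two steps, and the lower one is the first reaction's. What happens between enthalpy and free energy? From enthalpy to free energy (harmonic, 1 atm) the first reaction's barrier shifts by +0.1 kcal/mol and the second's by 0.0 kcal/mol: the two steps are about the same.

Where do these two zero-point steps stand among many other computed reactions? -5.6 kcal/mol is the first reaction's zero-point step; the 1,588 computed reactions in which one molecule ends as more have a median of -4.2 kcal/mol, with the first tenth at -6.1 kcal/mol and the last at -2.3 kcal/mol: it lies between the two tenths. The second reaction's zero-point step, -3.3 kcal/mol, lies between the first and the last tenth of the 5,363 computed reactions in which one molecule stays one: median -2.2 kcal/mol, first and last tenth -3.9 kcal/mol and -0.9 kcal/mol.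

One item is left on the way, the standard state. A move of the standard state from 1 atm to 1 M changes neither free-energy barrier: one species goes in and one saddle point comes out in each reaction.

Back to my opening question. The first reaction's barrier is the higher by 2.2 kcal/mol in electronic energy; in free energy (low modes after Grimme, 1 M) nothing is left of the gap: the two are equal. How often do pairs of this kind order their zero-point steps this way? As in 73 of 100 pairs of this kind, the reaction whose molecule ends as more has the lower zero-point step.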